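In the step as drawn, `O=[C:9]1[CH2:6][C@@H:7](c2cccc(C(F)(F)F)c2)[O:2]1>>O=[C:9]=[O:2].FC(F)(F)c1cccc([CH:7]=[CH2:6])c1`, C7 carries an aryl ring and one hydrogen, its neighbour C6 carries two hydrogens, and C9 carries a carbonyl oxygen. The step drawn here, read from left to right, is a loss of carbon dioxide from a beta-lactone ([2+2] cycloreversion to an alkene). On the left stands one molecule, `O=[C:9]1[CH2:6][C@@H:7](c2cccc(C(F)(F)F)c2)[O:2]1`, a four-membered lactone. Its ring oxygen is O2, bonded to C7 and to C9, and C6 is bonded to C7 and to C9 as well. The aryl ring is a benzene ring with a trifluoromethyl group meta to C7. C7 is the one stereocentre of the lactone, drawn with a defined configuration. On the right stand two molecules. The first is `O=[C:9]=[O:2]`, in which C9 holds O2 and the former carbonyl oxygen by double bonds. The second is `[CH2:6]=[CH:7]c1cccc(C(F)(F)F)c1`, a styrene, in which C7 and C6 are the two carbons of the vinyl group, with C7 on the aryl ring and C6 as a methylene end. This alkene has no stereocentre. Between the two sides, C6-C9 breaks and C7-O2 breaks. C6-C7 rises to a double bond, and O2-C9 rises to a double bond. Counting neighbours other than hydrogen, C9 has three on the left and two on the right, and C7 has three on the left and two on the right. The four-membered ring stands on the left alone. Neither side carries a formal charge. By reaction energy is meant the difference between the separate, relaxed molecules of the two sides; one set of geometries, optimised at B3LYP-D3(BJ)/def2-SVP, serves both levels; the energies are electronic, in the gas phase. At B3LYP-D3(BJ)/def2-SVP this step's reaction energy is -11.8 kcal/mol; at ωB97M-V/def2-TZVP it is -10.1 kcal/mol: the reaction energy shifts by +1.7 kcal/mol. For this class (172 counted steps), the shift has its median at +1.2 kcal/mol; +0.3 kcal/mol to +1.7 kcal/mol holds eight of ten; this step, one of those counted, lies at the upper end of that span. As to a further step of the class, the class's rule gives that step's reaction energy at ωB97M-V/def2-TZVP as the one at B3LYP-D3(BJ)/def2-SVP plus 1.2 kcal/mol, allowing 0.9 kcal/mol (how far that span reaches from its median); the margin tells how well the one level can stand in for the other in this class, not how accurate either is. For this step the rule yields -11.8 kcal/mol plus 1.2 kcal/mol, that is -10.6 kcal/mol; the value computed at ωB97M-V/def2-TZVP is -10.1 kcal/mol, 0.5 kcal/mol away, inside the margin.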